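`[CoH:5]<-1(<-[C-:2]#[O+])(<-[C-]#[O+])(<-[CH:6](c2c(c(n(nc2C)CCCC)=O)N)=[CH2:4]1)<-[P:1](C)(c1ccccc1)C`

The organic partner is a vinyl group on a pyridazinone ring, held side-on on Co5 through C6 and C4. The ring also carries an amino group, a methyl group, a ring carbonyl and a butyl group on nitrogen, and H5 sits directly on Co5. Here is the step: `[CoH:5]<-1(<-[C-:2]#[O+])(<-[C-]#[O+])(<-[CH:6](c2c(c(n(nc2C)CCCC)=O)N)=[CH2:4]1)<-[P:1](C)(c1ccccc1)C>>[Co:5](<-[P:1](c1ccccc1)(C)C)(<-[C-:2]#[O+])([CH2:4][CH2:6]c1c(c(=O)n(CCCC)nc1C)N)<-[C-]#[O+]`. In the starting complex Co5 bears dimethylphenylphosphine and two carbon monoxide ligands. What happens here is a hydride shift from cobalt to the inner carbon of a bound alkene. C6-H5 forms, and Co5-H5 and Co5-C6 pass into an agostic contact. The energies and coordinates rest on a neural network potential, OrbMol v2; OrbMol v2 approximates ωB97M-V/def2-TZVPD, and a small network trained at this level on similar steps corrected both geometries and energies. The alkene starts lined up with the bond from Co5 to H5. On Co5, P1 starts opposite H5, and at the end it stands beside H5.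

The forecaster saw the drawing, the kind of step, the method and a note on the starting form, but no number. The forecaster read the start as a crowded, electron-rich cobalt hydride whose carbonyls kept the metal from gripping the alkene too tightly, and it reasoned that an alkene already in line with Co5-H5 needed little reorganisation. It expected a low barrier, judging that hydrogen moves easily, with a spherical orbital that bonds in several directions at once, and that the strongly donating phosphine opposite H5 weakened Co5-H5. It reasoned that delivery to the substituted carbon C6, with its bulky ring, and the partial loss of conjugation between ring and alkene pushed the barrier up a little. For the overall energy, it weighed a new carbon-hydrogen bond and a metal-carbon bond to the unhindered C4 against the lost Co5-H5 bond, the alkene's pi bond and its donation to cobalt. It judged the step only mildly downhill, as the product stayed unsaturated and electron-poor unless an agostic contact or a ring donor partly filled the vacant site, and conjugation was lost as well. It pictured a cyclic saddle point, early to central, with Co5-H5 stretched only modestly and C6-H5 still long.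

Gas-phase electronic energy is meant, measured from the starting form. The step passes through a saddle point 3.5 kcal/mol above the start. The barrier comes from a single initial conformer. Counted from the start, the final form is 4.6 kcal/mol lower. The guess for the barrier, 7.0 kcal/mol, turned out 3.5 kcal/mol too high. For end minus start the forecast stood at -4.0 kcal/mol, 0.6 kcal/mol too high.

Next, the moving hydrogen. C6-H5 is 1.64 Å at the transition state and 1.16 Å at the end. The guess of 1.64 Å for C6-H5 in the transition state met the computed value. Co5-H5 runs from 1.47 Å through 1.49 Å in the transition structure to 1.77 Å. On Co5-H5 at the transition state the forecaster offered 1.56 Å, which is 0.07 Å too long. At the transition state the angle Co5-H5-C6 comes to 86°, and at the saddle point the angle C4-Co5-H5 comes to 89°.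

Then the rest of the frame. At the start Co5-C6 is 2.22 Å, at the transition state 2.14 Å, at the end 2.23 Å. C6-C4 comes to 1.41 Å at the saddle, against 1.37 Å at the start and 1.51 Å at the end. At the transition state Co5-C4 is 2.07 Å, at the end 1.95 Å. At the start Co5-C2 is 1.76 Å, at the saddle point 1.76 Å, at the end 1.77 Å. At the end H5 and C6 are held by Co5 in an agostic contact, which the drawing does not show.

Last, a few notes to keep in mind. Forms with the ligands rearranged were not computed, and no other reactive group of the molecule was examined. This is one step of the cycle, from a complex taken as already formed. All three points were treated with paired spins, as a singlet. Zero-point energy is not part of the electronic energies, and a hydrogen moves in this step.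

The calculation did not choose which carbon ends on cobalt; the drawing set it.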